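The bonds to account for are read off the reaction `C/[CH:5]=[CH:2]/[CH:9]=[CH2:4].Fc1ccccc1C[CH:6]=[O:3]>>C[C@@H:5]1[CH:2]=[CH:9][CH2:4][C@@H:6](Cc2ccccc2F)[O:3]1`: C4-C6 and C5-O3 are the two that form. No bond breaks outright. On the aldehyde side, C6-O3 drops to a single bond. Along the diene chain, C4-C9 drops to a single bond, C2-C5 drops to a single bond, and C9-C2 rises to a double bond. The new ring of the product `C[C@@H:5]1[CH:2]=[CH:9][CH2:4][C@@H:6](Cc2ccccc2F)[O:3]1` holds six atoms, five carbons and O3, with a methyl group on C5 and a fluorophenylmethyl group on C6.

The step drawn here, read from left to right, is a hetero-Diels-Alder reaction of a diene with a heterodienophile.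

The saddle point of this step and the minima on both sides were optimised at B3LYP-D3(BJ)/def2-SVP, and each other level discussed here is a single point on those geometries. In the transition state the reacting atoms form a ring of six atoms, and its shape is exo. Two questions are open. How high does the saddle point stand above the separated molecules, and what is the energy of the step as a whole? And how far do those numbers differ from one level to the next?

Unless something else is named, an energy here is an electronic energy at B3LYP-D3(BJ)/def2-SVP in the gas phase and a barrier is counted from the separated molecules. For the climb to the saddle point, the calculation finds a barrier that comes to 15.6 kcal/mol in electronic energy above the separated molecules at B3LYP-D3(BJ)/def2-SVP in the gas phase. The step as a whole comes out with a reaction energy of -28.0 kcal/mol in electronic energy between the separate, relaxed molecules of the two sides at B3LYP-D3(BJ)/def2-SVP in the gas phase.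

The next level differs in its basis set alone. On the same geometries the climb comes out as a barrier that comes to 19.8 kcal/mol in electronic energy above the separated molecules at B3LYP-D3(BJ)/def2-TZVP//B3LYP-D3(BJ)/def2-SVP in the gas phase. For the step as a whole the result is a reaction energy of -20.6 kcal/mol in electronic energy between the separate, relaxed molecules of the two sides at B3LYP-D3(BJ)/def2-TZVP//B3LYP-D3(BJ)/def2-SVP in the gas phase. In electronic energy in the gas phase, the change from B3LYP-D3(BJ)/def2-SVP to B3LYP-D3(BJ)/def2-TZVP//B3LYP-D3(BJ)/def2-SVP raises the barrier, counted from the separated molecules, by 4.2 kcal/mol.

The last level differs in both functional and basis set. On those geometries the climb now stands as a barrier that comes to 19.7 kcal/mol in electronic energy above the separated molecules at M06-2X/6-311+G(d,p)//B3LYP-D3(BJ)/def2-SVP in the gas phase. The two sides of the step are then separated by a reaction energy of -30.0 kcal/mol in electronic energy between the separate, relaxed molecules of the two sides at M06-2X/6-311+G(d,p)//B3LYP-D3(BJ)/def2-SVP in the gas phase. In electronic energy in the gas phase, the change from B3LYP-D3(BJ)/def2-SVP to M06-2X/6-311+G(d,p)//B3LYP-D3(BJ)/def2-SVP raises the barrier, counted from the separated molecules, by 4.1 kcal/mol.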